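The bonds to be made and broken stand in the labelled reaction `CC(C)(C)Oc1cc[c:8](-[c:7]2[n:5][o:9][c:6](=O)[o:4]2)cn1>>CC(C)(C)Oc1cc[c:8]([N:5]=[C:7]=[O:4])cn1.O=[C:6]=[O:9]`: C8-N5 forms, while C8-C7, N5-O9 and C6-O4 break. As drawn, from left to right, this step is a loss of carbon dioxide from a dioxazolone to an isocyanate (the Lossen type).

The reactant is two rings joined by the C8-C7 bond, a pyridine ring and the dioxazolone. The dioxazolone has five ring atoms, running C7, N5, O9, C6, O4 and back to C7. Within it, C7 is bonded to N5 and O4, and its third neighbour is the pyridine carbon C8. N5 has two neighbours, C7 and O9, and carries no substituent. C6 lies between the two ring oxygens O9 and O4 and bears a carbonyl oxygen that has no label.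

On the pyridine side, C8 is a ring carbon without hydrogen. One ring carbon bearing hydrogen separates it from the ring nitrogen, and the carbon para to C8, next to that nitrogen, bears the tert-butoxy group through its oxygen. None of the bonds of this group, and none of the bonds of the pyridine ring, stands among those that change.

Beside the three breaking bonds and the one forming bond, two bonds change in order: C7-O4 rises to a double bond, and O9-C6 rises to a double bond. What is new in the larger product is the pyridine ring on nitrogen: C8 now bears N5, and N5, C7 and O4 form the isocyanate chain, with C7 bearing two double bonds. The second product is carbon dioxide, in which C6 bears O9 and the unlabelled oxygen.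

Electronic energies in the gas phase, barriers from the reactant at its lowest located minimum; both levels on geometries from B3LYP-D3(BJ)/def2-SVP. -4.7 kcal/mol: by so much this step's barrier moves from M06-2X/def2-TZVP, 49.0 kcal/mol, to ωB97M-V/def2-TZVP, 44.3 kcal/mol. Eight of ten of the 132 steps of its class computed alike show a move between -4.8 kcal/mol and -3.6 kcal/mol, with a median of -4.2 kcal/mol: this step lies inside that span. What to allow for on a next step of this class computed alike: 0.6 kcal/mol around the barrier at M06-2X/def2-TZVP with the class's median added, as in eight of ten or more of these steps. This step's own sum, 44.8 kcal/mol, misses its barrier at ωB97M-V/def2-TZVP by 0.5 kcal/mol: within the allowance.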